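`[H]/[N:5]=[C:3](\N)[C:6](C)=[C:8](N)N.[H][H]`

What happens when dihydrogen adds across the conjugated chain N5, C3, C6, C8, how high is the barrier, and what does the transition state look like?

The forecaster pictured the two hydrogen atoms reaching the two ends of that chain in a single concerted motion. Partner A is `[H][H]`, which bears Ha and Hb, and partner B is `[H]/[N:5]=[C:3](\N)[C:6](C)=[C:8](N)N`, which bears C3, N5, C6 and C8. In partner B, N5 is double-bonded to C3, and C3 also carries an amino group and is joined to C6. C6 carries a methyl group and is double-bonded to C8, which bears two amino groups. In the product, C8 carries Ha and N5 carries Hb. C8-Ha and N5-Hb form, Ha-Hb breaks, C3-N5 drops to a single bond, C3-C6 rises to a double bond, and C8-C6 drops to a single bond.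

The forecaster mistook the carbon end with its two amino groups for a nucleophilic carbon, though it is the electrophilic end of the chain, and on that basis reasoned that this carbon would take Ha. It reasoned that the basic nitrogen N5 would accept Hb at the other end. The forecaster argued that charge separation across the two hydrogens would ease the passage. It judged that breaking the strong bond between them in one motion would weigh against that, and it guessed a figure for the barrier on those terms. From the bonds gained and lost, a moderately exothermic step was to be expected. The forecaster concluded that the transition state would sit near the middle of the path. It pictured Ha-Hb stretched past its equilibrium length yet unbroken, and it pictured N5-Hb as still unfinished.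

Now to the calculation. What follows is electronic energy at ωB97M-V/def2-TZVP on geometries from B3LYP-D3(BJ)/def2-SVP in the gas phase wherever nothing else is named, with each barrier counted from the separated molecules. The structure located at the saddle has a single imaginary frequency of 1388i cm-1. Of the stretching of the three forming and breaking bonds in the imaginary mode, Ha-Hb makes up 51%.

The height of the climb begins with the cost of distorting each partner. The 23.7 kcal/mol of electronic energy to distort partner A, the 27.6 kcal/mol of electronic energy to distort partner B and the electronic interaction energy of -16.1 kcal/mol between them add up to the barrier of 35.2 kcal/mol in electronic energy above the separated molecules at B3LYP-D3(BJ)/def2-SVP in the gas phase. The electronic distortion energy of partner B at B3LYP-D3(BJ)/def2-SVP in the gas phase, 27.6 kcal/mol, is larger than that of partner A, 23.7 kcal/mol. On to the height itself. The barrier in electronic energy above the separated molecules in the gas phase, always with the saddle point and the minima on both sides as optimised at B3LYP-D3(BJ)/def2-SVP, comes to 35.2 kcal/mol at B3LYP-D3(BJ)/def2-SVP, 40.2 kcal/mol at M06-2X/def2-TZVP and 38.9 kcal/mol at ωB97M-V/def2-TZVP. The blind forecast of 32.0 kcal/mol for the barrier in electronic energy above the separated molecules at ωB97M-V/def2-TZVP//B3LYP-D3(BJ)/def2-SVP in the gas phase came out 6.9 kcal/mol too low.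

Next comes the geometry, beginning with the pair of hydrogens. The path opens with Ha-Hb measuring 0.77 Å at the reactant end of the path and continues to Ha-Hb measuring 1.09 Å at the transition state. The forecast of 1.05 Å for Ha-Hb came out 0.04 Å too short, which counts as a hit. On the nitrogen side there is N5-Hb measuring 1.24 Å. The forecast of 1.35 Å for N5-Hb came out 0.11 Å too long. On the carbon side there is C8-Ha measuring 1.83 Å, then C8-Ha measuring 1.11 Å at the product end of the path.

The electrons are the remaining question. Bond orders are Wiberg bond orders in the IAO basis and charges are IAO charges, at B3LYP-D3(BJ)/def2-SVP. The three changing bonds to hydrogen show a C8-Ha bond order of 0.29 at the transition state, an N5-Hb bond order of 0.53 and an Ha-Hb bond order of 0.39. Inside the chain stand a C3-N5 bond order of 1.31, a C3-C6 bond order of 1.38 and a C8-C6 bond order of 1.22.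

How far have the bonds come? C8-Ha has made 31% of its change in bond order, and N5-Hb has made 57% of its change in bond order. Ha-Hb has made 61% of its change in bond order. The three forming and breaking bonds have made 50% of their change in bond order on average. The blind forecast that the transition state would be central holds: the saddle point is central.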